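`C[C@@:5]12[N:6]=[N:1][C@@H:3](C(C3CC3)=[CH:2]1)[N:7]=[N:10]2`

Look first at the two bridgehead atoms. C5 carries a methyl group and C3 carries a hydrogen, and the cyclopropyl group stands on the ring carbon next to C3, the one doubly bonded to C2. Three bridges join C5 and C3: N6 with N1, N10 with N7, and C2 with the carbon bearing the cyclopropyl group. Here is the step as drawn: `C[C@@:5]12[N:6]=[N:1][C@@H:3](C(C3CC3)=[CH:2]1)[N:7]=[N:10]2>>C[c:5]1[n:6][n:1][cH:3]c(C2CC2)[cH:2]1.[N:7]#[N:10]`. Which bonds have to go? C5-N10 and N7-C3 break, and N7 and N10 leave as dinitrogen. The other product, `Cc1cc(C2CC2)cnn1`, has a six-membered ring.

The step drawn here, read from left to right, is a retro-Diels-Alder loss of dinitrogen from the bicyclic adduct of an azine and an alkyne.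

What would you forecast from these structures alone? The forecaster reasoned that both bonds would stretch symmetrically in an early transition state. It thought the aromatic ring and the triple bond of dinitrogen would already pay back energy before the bonds were broken. The forecaster expected a barrier that is easy to cross. It expected the whole gain of the ring and the triple bond to be released in this one step, and it judged the reaction downhill.

So what does the calculation say? Let us agree on the terms: unless the sentence names something else, read every energy as electronic energy at ωB97M-V/def2-TZVP on geometries from B3LYP-D3(BJ)/def2-SVP in the gas phase and every barrier as measured from the reactant at its lowest located minimum. For this bicycle the calculation finds a barrier that comes to 2.1 kcal/mol in electronic energy above the reactant at its lowest located minimum at ωB97M-V/def2-TZVP//B3LYP-D3(BJ)/def2-SVP in the gas phase. As to the climb, the blind forecast of 8.0 kcal/mol for the barrier in electronic energy above the reactant at its lowest located minimum at ωB97M-V/def2-TZVP//B3LYP-D3(BJ)/def2-SVP in the gas phase turned out 5.9 kcal/mol too high.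

Now change the kind of energy. The zero-point correction brings a barrier that comes to 1.3 kcal/mol in electronic energy with zero-point energy above the reactant at its lowest located minimum at ωB97M-V/def2-TZVP//B3LYP-D3(BJ)/def2-SVP in the gas phase. The enthalpy of activation is the difference in enthalpy between the saddle point and the reactant, with zero-point and thermal energy counted in. Enthalpy then gives a barrier that comes to 1.3 kcal/mol in enthalpy above the reactant at its lowest located minimum at ωB97M-V/def2-TZVP//B3LYP-D3(BJ)/def2-SVP in the gas phase. What about free energy? The harmonic treatment yields a barrier that comes to 1.3 kcal/mol in free energy (harmonic, 1 atm) above the reactant at its lowest located minimum at ωB97M-V/def2-TZVP//B3LYP-D3(BJ)/def2-SVP in the gas phase. Switch the standard state and you read a barrier that comes to 1.3 kcal/mol in free energy (harmonic, 1 M) above the reactant at its lowest located minimum at ωB97M-V/def2-TZVP//B3LYP-D3(BJ)/def2-SVP in the gas phase. Treat the low modes after Grimme and you have a barrier that comes to 1.3 kcal/mol in free energy (low modes after Grimme, 1 atm) above the reactant at its lowest located minimum at ωB97M-V/def2-TZVP//B3LYP-D3(BJ)/def2-SVP in the gas phase. That treatment at the other standard state gives a barrier that comes to 1.3 kcal/mol in free energy (low modes after Grimme, 1 M) above the reactant at its lowest located minimum at ωB97M-V/def2-TZVP//B3LYP-D3(BJ)/def2-SVP in the gas phase.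

Now keep the geometries and change the method. With the saddle point and the minima on both sides kept as optimised at B3LYP-D3(BJ)/def2-SVP, the barrier in electronic energy above the reactant at its lowest located minimum in the gas phase comes to 1.2 kcal/mol at B3LYP-D3(BJ)/def2-SVP, 1.8 kcal/mol at M06-2X/6-311+G(d,p), 1.7 kcal/mol at M06-2X/def2-TZVP, 2.2 kcal/mol at PBE0-D3(BJ)/def2-TZVP and 2.1 kcal/mol at ωB97M-V/def2-TZVP. One by one, set against B3LYP-D3(BJ)/def2-SVP, M06-2X/6-311+G(d,p)//B3LYP-D3(BJ)/def2-SVP moves the barrier, counted from the reactant at its lowest located minimum, by 0.6 kcal/mol: the two values count as about the same; both barriers are in electronic energy in the gas phase. Next, set against B3LYP-D3(BJ)/def2-SVP, M06-2X/def2-TZVP//B3LYP-D3(BJ)/def2-SVP moves the barrier, counted from the reactant at its lowest located minimum, by 0.5 kcal/mol: the two values count as about the same; both barriers are in electronic energy in the gas phase. And finally, set against B3LYP-D3(BJ)/def2-SVP, PBE0-D3(BJ)/def2-TZVP//B3LYP-D3(BJ)/def2-SVP moves the barrier, counted from the reactant at its lowest located minimum, by 1.0 kcal/mol: the two values count as about the same; both barriers are in electronic energy in the gas phase.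

Where does the step lead? The step ends in a -63.4 kcal/mol reaction energy in electronic energy between the minima at the two ends of the path at ωB97M-V/def2-TZVP//B3LYP-D3(BJ)/def2-SVP in the gas phase. The path also holds a -62.5 kcal/mol reaction energy in electronic energy between the minima at the two ends of the path at B3LYP-D3(BJ)/def2-SVP in the gas phase. The separate molecules show a -61.4 kcal/mol reaction energy in electronic energy between the separate, relaxed molecules of the two sides at ωB97M-V/def2-TZVP//B3LYP-D3(BJ)/def2-SVP in the gas phase. The blind forecast of -63.0 kcal/mol for the reaction energy in electronic energy between the separate, relaxed molecules of the two sides at ωB97M-V/def2-TZVP//B3LYP-D3(BJ)/def2-SVP in the gas phase turned out 1.6 kcal/mol too low, which counts as a hit.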